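`[BH3-:7][NH3+:9].COC(=O)C[N:2]=[C:3](C)C>>[BH2:7][NH2:9].COC(=O)C[NH:2][CH:3](C)C`

`[BH3-:7][NH3+:9].C[C:3](C)=[N:2]c1ccccc1Cl>>[BH2:7][NH2:9].C[CH:3](C)[NH:2]c1ccccc1Cl`

Taken from left to right as drawn, the one reaction is a transfer of two hydrogens from an amine borane to an imine and so is the other.

Same in both: the left-hand side holds the amine borane, with H7 on B7 and H9 on N9, plus an imine whose N2 is double-bonded to C3, and C3 carries two methyl groups. The right-hand side holds a neutral boron-nitrogen molecule with two hydrogens each on B7 and N9, plus an amine with the former H9 on N2 and the former H7 on C3. Formal charges on B7 and N9 stand only on the left-hand side.

Bond changes, the same for both members: H9-N2 and H7-C3 are new on the right-hand side. H9-N9 and B7-H7 are gone. C3-N2 drops to a single bond.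

The one changed group is the substituent on N2, and it stands directly on that atom on both sides of each reaction. In the (methoxycarbonyl)methyl member, a methylene carbon is bonded to N2 and carries the ester group, one atom off N2. In the 2-chlorophenyl member, a ring carbon is bonded to N2, and the chlorine stands on the neighbouring ring carbon.

The level B3LYP-D3(BJ)/def2-SVP and electronic energy are common to the four reaction energies; two reaction energies within 1.0 kcal/mol of each other are too close to call; otherwise the more negative one is named as the lower; the structures of reactants and products were optimised once, in the gas phase, and both media use them; both reaction energies are defined alike: the difference between the separate, relaxed molecules of the two sides, with the left-hand side subtracted. Taken in the gas phase, the reaction energy is -27.9 kcal/mol in the (methoxycarbonyl)methyl member's case and -30.0 kcal/mol in the 2-chlorophenyl member's: the 2-chlorophenyl member is lower in reaction energy by 2.1 kcal/mol. The (methoxycarbonyl)methyl member has a reaction energy of -16.1 kcal/mol in a conductor-like polarizable continuum model of acetonitrile, the 2-chlorophenyl member one of -18.4 kcal/mol; the difference comes to 2.3 kcal/mol, and the lower value belongs to the 2-chlorophenyl member. Run the 2-chlorophenyl member's reaction forwards and the (methoxycarbonyl)methyl member's backwards, on paper: the energy of that exchange is the 2-chlorophenyl member's reaction energy less the (methoxycarbonyl)methyl member's. The shifts from the gas phase to the conductor-like model of acetonitrile are +11.8 kcal/mol (the (methoxycarbonyl)methyl member) and +11.6 kcal/mol (the 2-chlorophenyl member); with its sign, the difference is -2.1 kcal/mol before and -2.3 kcal/mol after the change, 0.2 kcal/mol apart. For this class the count runs over 151 pairs, which draw on 125 reactions: one reaction energy shifts by 10.8 kcal/mol and a pair's difference by 0.5 kcal/mol (median sizes); in eight pairs out of ten the difference changes by 1.1 kcal/mol at most; of 95 pairs with a lower member in the gas phase, that member is still the lower in the conductor-like model of acetonitrile in 91, the other one in none, and the call is too close in 4; that count includes this pair. If the pair is a new one of this class, estimate the difference in the conductor-like model of acetonitrile by the one in the gas phase; eight times out of ten the two lie within 1.1 kcal/mol; of the 95 ranked pairs the ranking survives in 91; one reaction energy alone shifts by 10.8 kcal/mol in the median, at least double the 0.5 kcal/mol of a difference; the 1.1 kcal/mol reflects how the differences scatter, not how accurate the continuum model is. Carried over unchanged, this pair's difference would be off by 0.2 kcal/mol, within the 1.1 kcal/mol allowed; the ranking is the same both times: the 2-chlorophenyl member lies lower in the gas phase and in the conductor-like model of acetonitrile.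

How often such an estimate holds was counted on some computed cases of the class; for further cases it may hold less often.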